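What can be read off the drawing before any number is asked for? The reactant is `[H]/N=[C:5](/C)[O:7][CH:9](C)C(C)C`. C5 bears a methyl group and a doubly bonded nitrogen with one hydrogen, and it is tied through O7 to C9. C9 bears a methyl group, an isopropyl group and the hydrogen H9. The products are `[H]/N=[CH:5]/C` and `CC(C)[C:9](C)=[O:7]`. Setting the two sides next to each other, C5-H9 forms, while C9-H9 breaks and O7-C5 breaks, and C9-O7 rises to a double bond. The reacting atoms C5, O7, C9 and H9 make a ring of four atoms at the saddle point.

What would one expect from that alone? The forecaster reasoned that a four-membered arrangement with poorly aligned orbitals should make the barrier high. It thought that the nitrogen on C5 should make this carbon a good taker of a hydride, and that the alkyl groups on C9 should steady positive character there. The forecaster pictured H9 between the two carbons, and it expected H9 to stand somewhat closer to C9. The forecaster argued that carbonyl character should grow early at C9, so that C9-H9 should have lost more bond order than C5-H9 would have won.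

The RGD1 data set gives the saddle point and the energies: electronic energies at B3LYP-D3/TZVP in the gas phase, each side as the set optimised it, each molecule on its own. Ours, on the set's geometries, are the bond orders (Wiberg, IAO basis) and the IAO charges, at B3LYP-D3(BJ)/def2-SVP. The set assigned the saddle point to this reaction with a trained classifier, and it reports no path followed from it at a DFT level.

Where does H9 stand? In the optimised saddle point, C9-H9 at the transition state, 1.32 Å, is shorter than C5-H9, 1.42 Å. On the forming bond, the blind forecast of 1.40 Å for C5-H9 at the transition state is 0.02 Å shorter than the calculated value and counts as a hit. The forecast of 1.38 Å for C9-H9 is 0.06 Å longer than the calculated value and counts as a hit.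

What of the bond to oxygen? The same structure has an O7-C5 distance of 1.96 Å, and the bond order of O7-C5 at the transition state, 0.31, is smaller than that of C9-H9, 0.47.

How far has each bond come? In shares of the change, O7-C5 stands at 68% of its change in bond order at the transition state, and C9-H9 stands at 49% of its change in bond order. For the new bond, C5-H9 stands at 38% of its change in bond order. Two of these can be set against each other: at the transition state, O7-C5 is further along than C5-H9, and at the transition state, O7-C5 is further along than C9-H9. For the two bonds to H9, the blind forecast that C9-H9 would be further along than C5-H9 at the transition state has the numbers leaning in its favour: they put C9-H9 ahead, though not by enough on every measure for a firm call. As to the saddle point as a whole, the transition state is central.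

How high is it? The calculation finds a barrier above the reactant that comes to 79.9 kcal/mol. Concerning that height, the blind forecast of 52.0 kcal/mol for the barrier lies 27.9 kcal/mol under the calculated value. How do the two sides compare? Between them lies a reaction energy that comes to 15.2 kcal/mol. The way back has a reverse barrier above the separate products that comes to 64.7 kcal/mol.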